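Question: what is meant by the barrier of the cycloaddition of `C/[CH:4]=[CH:8]/[CH:7]=[CH:9]/OC(C)=O` with `[CH2:2]=[CH:5]C(=O)C(F)(F)F` to give `CC(=O)O[C@H]1C=C[C@@H](C)C[C@H]1C(=O)C(F)(F)F`, and what values can be quoted for it?

Start from the structures as drawn. In the diene, C9 bears the acetoxy oxygen and C4 bears a methyl group, with C7 and C8 between them. In the other molecule, C5 carries the trifluoroacetyl group and C2 is an unsubstituted methylene end. C4-C2 forms and C9-C5 forms, so a six-membered carbon ring closes. C8-C7 rises to a double bond, while C4-C8, C7-C9 and C2-C5 each drop to a single bond. The reacting atoms form a ring of six atoms at the transition state, whose shape is endo, with the trifluoroacetyl carbonyl group s-cis to the C2-C5 double bond.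

The forecaster reasoned that an oxygen donor on the diene and a strongly accepting ketone on its partner should leave a small frontier orbital gap. The barrier was therefore expected to be low for a thermal cycloaddition. The forecaster argued that pi bonds are exchanged for stronger sigma bonds, so that the step should release much energy. It reasoned that the new ring would cost next to nothing.

For the energies, the level is ωB97M-V/def2-TZVP//B3LYP-D3(BJ)/def2-SVP in the gas phase and the energies are given in electronic energy, unless something else is named; a barrier is counted from the separated molecules. On that footing the saddle point stands for an 8.6 kcal/mol barrier in electronic energy above the separated molecules at ωB97M-V/def2-TZVP//B3LYP-D3(BJ)/def2-SVP in the gas phase. The blind forecast of 13.5 kcal/mol for the barrier in electronic energy above the separated molecules at ωB97M-V/def2-TZVP//B3LYP-D3(BJ)/def2-SVP in the gas phase was 4.9 kcal/mol too high. The product side is reached with a -46.3 kcal/mol reaction energy in electronic energy between the separate, relaxed molecules of the two sides at ωB97M-V/def2-TZVP//B3LYP-D3(BJ)/def2-SVP in the gas phase. On the energy of reaction, the blind forecast of -36.0 kcal/mol for the reaction energy in electronic energy between the separate, relaxed molecules of the two sides at ωB97M-V/def2-TZVP//B3LYP-D3(BJ)/def2-SVP in the gas phase was 10.3 kcal/mol too high.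

The same saddle point now takes other values, one kind of energy at a time. Beginning with the vibrations, going from electronic energy to electronic energy with zero-point energy at B3LYP-D3(BJ)/def2-SVP in the gas phase raises the barrier, counted from the separated molecules, by 2.1 kcal/mol. With thermal terms the computed value is a 9.7 kcal/mol barrier in enthalpy above the separated molecules at ωB97M-V/def2-TZVP//B3LYP-D3(BJ)/def2-SVP in the gas phase. The free energy of activation is the difference in free energy between the transition state and the chosen starting point, and it is the quantity that enters a rate expression. In the harmonic treatment, going from electronic energy to free energy (harmonic, 1 atm) at B3LYP-D3(BJ)/def2-SVP in the gas phase raises the barrier, counted from the separated molecules, by 17.3 kcal/mol. This corresponds to a 26.0 kcal/mol barrier in free energy (harmonic, 1 atm) above the separated molecules at ωB97M-V/def2-TZVP//B3LYP-D3(BJ)/def2-SVP in the gas phase. Treating the low modes differently leads to a 26.1 kcal/mol barrier in free energy (low modes after Grimme, 1 atm) above the separated molecules at ωB97M-V/def2-TZVP//B3LYP-D3(BJ)/def2-SVP in the gas phase. Changing the standard state as well, the answer to quote is a 24.2 kcal/mol barrier in free energy (low modes after Grimme, 1 M) above the separated molecules at ωB97M-V/def2-TZVP//B3LYP-D3(BJ)/def2-SVP in the gas phase.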